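On the ring of `C[C:4]1=[C:9](c2cccc(Cl)c2)[CH2:7]S[CH2:5]1`, a methyl group sits on C4 and a chlorophenyl group on C9, and C4 and C9 share the double bond. C7 stands next to C9, C5 stands next to C4, and the sulfur atom bridges C7 and C5 to close a ring of five atoms. The whole step is `C[C:4]1=[C:9](c2cccc(Cl)c2)[CH2:7]S[CH2:5]1>>C[c:4]1[c:9](-c2cccc(Cl)c2)[cH:7]s[cH:5]1.[H][H]`. H7 comes off C7 and H5 comes off C5: H7-C7 breaks, C5-H5 breaks, and H7-H5 forms. Both groups stand on the alkene carbons, and the hydrogens that go stand on the carbons beside the sulfur atom.

The step drawn here, read from left to right, is a loss of dihydrogen from a five-membered ring (a 1,4-elimination across the ring).

The forecaster reasoned that both carbon-hydrogen bonds would have to lengthen before the new hydrogen-hydrogen contact gave much back, and it judged the barrier from that. Six electrons moving in a cycle should pass through a single transition state, so the path was expected to run smoothly in one stage with no intermediate. The forecaster expected H7-C7 to stretch ahead of H7-H5 forming. The forecaster judged the ring flattening to be roughly midway at the saddle point, and it concluded that the transition state would be central.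

Now to the numbers of the path. Here the level is B3LYP-D3(BJ)/def2-SVP in the gas phase, energies are told in electronic energy and a barrier is measured from the minimum at the reactant end of the path, save where something else is named. For how far each bond has moved, the bond orders are of Wiberg's kind, in the IAO basis.

Start with H7, H5 and the two carbons that hold them, C7 and C5: The point at 26% of the stretch of the path in which the bonds change has an electronic energy at B3LYP-D3(BJ)/def2-SVP in the gas phase of 56.5 kcal/mol above the minimum at the reactant end of the path, with 1.19 Å for H7-H5 (bond order 0.27), 1.43 Å for H7-C7 (0.63), 1.44 Å for C5-H5 (0.61). Where on the path does the transition state lie? 36% of the stretch of the path in which the bonds change lies before the transition state. The climb to that saddle point comes out as a barrier of 62.7 kcal/mol in electronic energy above the minimum at the reactant end of the path at ωB97M-V/def2-TZVP//B3LYP-D3(BJ)/def2-SVP in the gas phase. The path's own profile has a barrier of 59.4 kcal/mol in electronic energy above the minimum at the reactant end of the path at B3LYP-D3(BJ)/def2-SVP in the gas phase. The blind forecast of 45.0 kcal/mol for the barrier in electronic energy above the minimum at the reactant end of the path at B3LYP-D3(BJ)/def2-SVP in the gas phase turned out 14.4 kcal/mol too low.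

As for the balance across H7-H5, H7-C7 and C5-H5, the blind forecast that the transition state would be central holds: the three forming and breaking bonds have made 50% of their change in bond order at the transition state, on average: by that measure (under 40% early, over 60% late) it is central; where it lies on the way, in per cent of the stretch, is another measure. Do the two breaking bonds move as a pair? Along the path C5-H5 and H7-C7 change together. On the sequence of H7-C7 and H7-H5, the blind forecast that H7-C7 would change before H7-H5 along the path has the numbers leaning in its favour: the bond orders put H7-C7 slightly ahead, though not by enough on every measure for a firm call. Taking the path as a whole, the forecast that the path would run in one stage holds: along the path the bonds change in one stage.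

Turn once more to H7 and H5 and the carbons C7 and C5: The point at 98% of the stretch of the path in which the bonds change has an electronic energy at B3LYP-D3(BJ)/def2-SVP in the gas phase of 34.4 kcal/mol above the minimum at the reactant end of the path, with 0.77 Å for H7-H5 (bond order 0.93), 2.14 Å for H7-C7 (0.05), 2.15 Å for C5-H5 (0.04). The path goes on beyond the point at 98% of that stretch: the energy there is still 19.6 kcal/mol above the minimum at the product end of the path. The calculation gives a reaction energy of 14.8 kcal/mol in electronic energy between the minima at the two ends of the path at B3LYP-D3(BJ)/def2-SVP in the gas phase.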